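`N#CCC[CH2:9][c:7]1[n:1][o:6][c:5](=O)[o:8]1>>N#CCC[CH2:9][N:1]=[C:7]=[O:8].O=[C:5]=[O:6]`

`CC(=O)C[CH2:9][c:7]1[n:1][o:6][c:5](=O)[o:8]1>>CC(=O)C[CH2:9][N:1]=[C:7]=[O:8].O=[C:5]=[O:6]`

The two reactions shown share their class: either one, taken from left to right as drawn, is a loss of carbon dioxide from a dioxazolone to an isocyanate (the Lossen type).

The single change between the two structures is the group on the methylene carbon next to C9: a cyanomethyl group in the cyanomethyl member, an acetyl group in the acetyl member. On the left-hand side of each reaction stands one molecule, a five-membered dioxazolone ring of the atoms C7, N1, O6, C5 and O8, with a carbonyl oxygen outside the ring on C5 and the carbon chain attached to C7 through C9. On the right-hand side stand two molecules: an isocyanate, in which N1 links C9 to C7 and C7 carries O8, and carbon dioxide, built from C5, O6 and the former carbonyl oxygen. In both members the right-hand side has one bond that the left-hand side lacks, C9-N1, and three bonds of the left-hand side are gone: C9-C7, N1-O6 and C5-O8. C7-O8 rises to a double bond, and so does O6-C5. On the left-hand side, one methylene carbon separates the changed group from C9, which places the group further off, neither on an atom whose bonds change nor next to one. On the right-hand side, that methylene carbon likewise lies between the group and C9, with N1 bonded to C9.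

Which member has the lower, that is the more negative, reaction energy is said only for differences above 1.0 kcal/mol; one definition serves both members: right-hand side less left-hand side, taken between the separate, relaxed molecules of the two sides; what is compared throughout is the electronic reaction energy in the gas phase; the structures of reactants and products were optimised once, at B3LYP-D3(BJ)/def2-SVP, and both levels use them.

The cyanomethyl member has a reaction energy of -38.0 kcal/mol at M06-2X/def2-TZVP, the acetyl member one of -36.9 kcal/mol: a difference of 1.1 kcal/mol, and the cyanomethyl member lies lower.

At ωB97M-V/def2-TZVP the reaction energy of the cyanomethyl member is -36.5 kcal/mol and that of the acetyl member -35.4 kcal/mol; the cyanomethyl member's reaction energy is the lower of the two, by 1.1 kcal/mol.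

The difference, the acetyl member's reaction energy less the cyanomethyl member's, is itself a reaction energy: that of a formal exchange, the acetyl member's reaction run forwards and the cyanomethyl member's run backwards.

The cyanomethyl member's reaction energy shifts by +1.5 kcal/mol between M06-2X/def2-TZVP and ωB97M-V/def2-TZVP; the acetyl member's shifts by +1.5 kcal/mol: the difference stays at +1.1 kcal/mol, the same to the tenth.

The count for this class covers 269 pairs built from 190 reactions: this change of level shifts a reaction energy by 1.6 kcal/mol and the difference within a pair by 0.1 kcal/mol, median sizes; in eight pairs out of ten the difference changes by at most 0.3 kcal/mol; ranking is possible at M06-2X/def2-TZVP for 112 pairs: at ωB97M-V/def2-TZVP the ranking comes out the same in 106, opposite in none, too close to call in 6; the pairs counted for the class include this pair.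

Given a further pair from this class, the difference at M06-2X/def2-TZVP serves as the estimate at ωB97M-V/def2-TZVP, to within 0.3 kcal/mol eight times out of ten; the lower member stays the lower in 106 of 112 pairs that can be ranked; a difference changes by 0.1 kcal/mol in the median, a reaction energy on its own shifts by 1.6 kcal/mol: at least twice as much; the accuracy of either level is not what these counts test.

In this pair the difference is the same to the tenth at both settings, within the rule's 0.3 kcal/mol; at M06-2X/def2-TZVP as at ωB97M-V/def2-TZVP, the lower reaction energy belongs to the cyanomethyl member.

How often such an estimate holds was counted on some computed cases of the class; for further cases it may hold less often.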